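How high is the barrier of this step, given that one saddle point can be quoted as several numbers?

Take the step as drawn: `C/[CH:2]=[CH:10]/C.O=[N+]([O-])c1ccc([C:3](=[O:8])[O:9][OH:6])cc1>>C[C@@H:2]1[C@@H:10](C)[O:6]1.O=[N+]([O-])c1ccc([C:3]([OH:8])=[O:9])cc1`. C2 and C10 are the two ends of the double bond, and each carries one methyl group and one hydrogen. On the other partner, O9 is bonded to C3, O6 is bonded to O9, and H6 sits on O6. C3 also bears the double-bonded O8 and a benzene ring with a nitro group para to it. Reading across the arrow, O6 ends up joined to both C2 and C10, so C2-C10 drops to a single bond. O6-O9 breaks, O6-H6 breaks and H6-O8 forms. C3-O8 drops to a single bond, and O9-C3 rises to a double bond.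

The step drawn here, read from left to right, is an epoxidation of an alkene by a peracid (the Prilezhaev reaction).

The forecaster reasoned that the two methyl groups would make the alkene a good partner for an electrophilic oxygen. The forecaster argued that the nitro group should make O6 more electrophilic. The forecaster pictured a single concerted transfer with charge polarized but never separated. The forecaster concluded that the barrier should sit at the lower end of the range for such transfers. The forecaster reasoned that a weak peroxide bond and a carbon-carbon pi bond would be traded for two strong carbon-oxygen bonds and a stable acid. The forecaster expected a strongly exothermic exchange.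

To place a number, we first fix the convention. The setting, unless another is named: electronic energy, ωB97M-V/def2-TZVP//B3LYP-D3(BJ)/def2-SVP, the gas phase, with a barrier measured from the separated molecules.

The calculation gives an 18.0 kcal/mol barrier at ωB97M-V/def2-TZVP//B3LYP-D3(BJ)/def2-SVP in the gas phase, in electronic energy, above the separated molecules.

The blind forecast of 14.0 kcal/mol for the barrier in electronic energy above the separated molecules at ωB97M-V/def2-TZVP//B3LYP-D3(BJ)/def2-SVP in the gas phase turned out 4.0 kcal/mol too low.

Now walk along the kinds of energy, one rung at a time. The first rung beyond the bare energy is an 18.0 kcal/mol barrier at ωB97M-V/def2-TZVP//B3LYP-D3(BJ)/def2-SVP in the gas phase, in electronic energy with zero-point energy, above the separated molecules. The next rung is an 18.0 kcal/mol barrier at ωB97M-V/def2-TZVP//B3LYP-D3(BJ)/def2-SVP in the gas phase, in enthalpy, above the separated molecules. Then comes a 28.5 kcal/mol barrier at ωB97M-V/def2-TZVP//B3LYP-D3(BJ)/def2-SVP in the gas phase, in free energy (harmonic, 1 atm), above the separated molecules.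

The treatment of low modes after Grimme gives each vibration an entropy between that of a harmonic oscillator and that of a free rotor, closer to the rotor the softer the vibration, while zero-point energy and enthalpy stay harmonic. With that treatment the ladder reaches a 30.1 kcal/mol barrier at ωB97M-V/def2-TZVP//B3LYP-D3(BJ)/def2-SVP in the gas phase, in free energy (low modes after Grimme, 1 atm), above the separated molecules. The standard state is the remaining rung, and it brings a 26.6 kcal/mol barrier at ωB97M-V/def2-TZVP//B3LYP-D3(BJ)/def2-SVP in the gas phase, in free energy (harmonic, 1 M), above the separated molecules. Its counterpart after Grimme is a 28.2 kcal/mol barrier at ωB97M-V/def2-TZVP//B3LYP-D3(BJ)/def2-SVP in the gas phase, in free energy (low modes after Grimme, 1 M), above the separated molecules.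

Now the zero of the count. So far everything has stood on the separated molecules. The two partners also form a complex, which is a second starting point, and from it the calculation reports a 22.8 kcal/mol barrier at ωB97M-V/def2-TZVP//B3LYP-D3(BJ)/def2-SVP in the gas phase, in electronic energy, above the complex of the two partners. The counterpart on the free-energy rung is a 24.6 kcal/mol barrier at ωB97M-V/def2-TZVP//B3LYP-D3(BJ)/def2-SVP in the gas phase, in free energy (harmonic, 1 atm), above the complex of the two partners. Counted from the complex of the two partners the barrier in electronic energy at B3LYP-D3(BJ)/def2-SVP in the gas phase is 6.9 kcal/mol higher than counted from the separated molecules. The depth of the complex is no sharp number here: in a double-zeta basis close partners borrow each other's basis functions, and that lowers both the complex and the transition state by a few kcal/mol against the separated molecules.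

Finally, where does the step lead? The path ends with a -59.4 kcal/mol reaction energy at ωB97M-V/def2-TZVP//B3LYP-D3(BJ)/def2-SVP in the gas phase, in electronic energy, between the minima at the two ends of the path. The geometry's own method has a -59.5 kcal/mol reaction energy at B3LYP-D3(BJ)/def2-SVP in the gas phase, in electronic energy, between the minima at the two ends of the path. The two sides also show a -53.7 kcal/mol reaction energy at ωB97M-V/def2-TZVP//B3LYP-D3(BJ)/def2-SVP in the gas phase, in electronic energy, between the separate, relaxed molecules of the two sides.

The blind forecast of -50.0 kcal/mol for the reaction energy in electronic energy between the separate, relaxed molecules of the two sides at ωB97M-V/def2-TZVP//B3LYP-D3(BJ)/def2-SVP in the gas phase turned out 3.7 kcal/mol too high.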